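Study notes on one saddle point. The forecaster could see the structures, the bonds that change, the level and the medium, and nothing of what came out of the calculation: no energy, no length, no bond order.

The step as drawn: `CNC(=O)[CH:7]=[CH2:8].C[C:2](=[O:9])[O:1][OH:6]>>CNC(=O)[C@H:7]1[CH2:8][O:6]1.C[C:2]([OH:9])=[O:1]`.

As drawn, from left to right, this step is an epoxidation of an alkene by a peracid (the Prilezhaev reaction).

Partner A is `[CH2:8]=[CH:7]C(=O)NC`, which bears C7 and C8, and partner B is `C[C:2](=[O:9])[O:1][OH:6]`, which bears O1, C2, O6, O9 and H6.

Reading the drawing: C7 carries the amide group and C8 is the methylene end of the double bond. O6 sits between O1 and H6 in partner B and ends up bonded to both C7 and C8 in the product. So C8-O6 and C7-O6 form, O6-O1 and O6-H6 break, and H6-O9 forms, while O1 and O9 stay on C2.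

From these structures the forecaster reasoned that the amide group would pull electron density out of the double bond. It reasoned that attack of that double bond on the electrophilic O6 should then be slower than for a simple alkene. The forecaster concluded that the barrier should stand above that of an ordinary alkene. The new carbon-oxygen bonds were expected to be still long at the saddle point. The oxygen-oxygen bond was expected to be stretched but unbroken. The forecaster thought that the transfer of H6 to O9 would lag, with O6-H6 stretched only slightly. The forecaster concluded that long new bonds and a hydrogen that had hardly moved should put the transition state early.

Now the optimised structure. Take the terminal carbon: the path finishes with C8-O6 measuring 1.44 Å at the product end of the path, and the saddle point has C8-O6 measuring 1.97 Å at the transition state. The forecast of 2.00 Å for C8-O6 is 0.03 Å longer than the calculated value and counts as a hit. C8-O6 at the transition state, 1.97 Å, is shorter than C7-O6, 2.10 Å.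

On the hydrogen, the path opens with O6-H6 measuring 0.99 Å at the reactant end of the path, and the saddle point has O6-H6 measuring 1.02 Å at the transition state. The forecast of 1.02 Å for O6-H6 is exactly the calculated value and counts as a hit. Across from it, the calculation has H6-O9 measuring 1.58 Å, and the path finishes with H6-O9 measuring 0.99 Å at the product end of the path. The oxygen-oxygen link opens with O6-O1 measuring 1.43 Å at the reactant end of the path and stands at the saddle point with O6-O1 measuring 1.87 Å at the transition state.

Next, how far each bond has come; here by bond order is meant the Wiberg bond order in the IAO basis, by charge the IAO charge, at B3LYP-D3(BJ)/def2-SVP. C8-O6 has made 41% of its change in bond order at the transition state, and C7-O6 has made 33% of its change in bond order. On the breaking side, O6-O1 has made 49% of its change in bond order, and O6-H6 has made 15% of its change in bond order. For the hydrogen's new partner, H6-O9 has made 18% of its change in bond order. On average the several forming and breaking bonds stand at 31% of their change in bond order. The blind forecast that the transition state would be early holds: the saddle point is early.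

The path has a single stage. On sequence, along the path H6-O9 and O6-H6 change together, and along the path H6-O9 lags behind O6-O1. Charge moves between the partners as well: partner A has given up 0.32 e of charge at the transition state, and partner B has taken up 0.32 e of charge at the transition state. The oxygen O1 carries -0.15 e on O1 at the reactant end of the path and -0.35 e on O1 at the transition state.

Energies are next. Barriers are counted from the complex of the two partners; unless something else is named they are given in electronic energy, in the gas phase, at ωB97M-V/def2-TZVP//B3LYP-D3(BJ)/def2-SVP. What does it cost to bring the partners into shape? The 3.7 kcal/mol of electronic energy to distort partner A, the 30.1 kcal/mol of electronic energy to distort partner B and the electronic interaction energy of -18.2 kcal/mol between them add up to the barrier of 15.6 kcal/mol in electronic energy above the separated molecules at B3LYP-D3(BJ)/def2-SVP in the gas phase. Of those two costs, the electronic distortion energy of partner B at B3LYP-D3(BJ)/def2-SVP in the gas phase, 30.1 kcal/mol, is larger than that of partner A, 3.7 kcal/mol. The step as a whole has a reaction energy in electronic energy between the minima at the two ends of the path at ωB97M-V/def2-TZVP//B3LYP-D3(BJ)/def2-SVP in the gas phase that comes to -54.5 kcal/mol. The climb itself comes out as a 32.2 kcal/mol barrier in electronic energy above the complex of the two partners at ωB97M-V/def2-TZVP//B3LYP-D3(BJ)/def2-SVP in the gas phase. The blind forecast of 19.0 kcal/mol for the barrier in electronic energy above the complex of the two partners at ωB97M-V/def2-TZVP//B3LYP-D3(BJ)/def2-SVP in the gas phase lies 13.2 kcal/mol under the calculated value.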